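You have `C/[N:2]=[CH:3]\[C:8](N)=[C:4](C)C>>C[N:2]1[C:4](C)(C)[C:8](N)=[CH:3]1` in front of you: which bonds among N2, C3, C8 and C4 have to be made and broken? What is called its class here: steps of two public data sets, computed anew, whose bonds form, break and change in order between the same elements and in the same pattern as this one's.

Read the reactant along its row of four atoms, N2, C3, C8, C4. There is a double bond between N2 and C3, a single bond C8-C3, and a second double bond between C8 and C4. What sits on these atoms? N2 carries a methyl group, C3 carries one hydrogen, C8 carries an amino group, and C4 carries two methyl groups. As drawn, the methyl group on N2 and the atom C8 lie on the same side of the double bond between N2 and C3. No atom carries a formal charge, in the reactant or in the product.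

How many bonds are new? One: C4-N2 forms, and it joins the two ends of that row. Does any bond break? None does; the other three bonds change their order. C8-C4 drops to a single bond. C8-C3 rises to a double bond. C3-N2 drops to a single bond. At the saddle point, N2, C3, C8 and C4 form a ring of four atoms.

What is new in the product? It is a four-membered ring of one nitrogen and three carbons, with one double bond in the ring. N2 now bears three single bonds, and C4 bears N2, C8 and its two methyl groups.

The geometries come from B3LYP-D3(BJ)/def2-SVP; the barriers, electronic energies in the gas phase, count from the minimum at the reactant end of the path. Between M06-2X/def2-TZVP and ωB97M-V/def2-TZVP this step's barrier moves by -2.0 kcal/mol: from 60.6 kcal/mol to 58.6 kcal/mol. Of its class 261 steps are computed alike: for them that move has a median of -1.6 kcal/mol, and eight of ten lie between -2.2 kcal/mol and -1.2 kcal/mol: this step lies inside that span. What to allow for on a next step of this class computed alike: 0.6 kcal/mol around the barrier at M06-2X/def2-TZVP with the class's median added, as in eight of ten or more of these steps. For this step the sum is 59.0 kcal/mol and the barrier at ωB97M-V/def2-TZVP 58.6 kcal/mol: 0.4 kcal/mol apart, within the allowance; with nothing added the two barriers lie 2.0 kcal/mol apart; this step is itself among the 261 steps counted.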